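How high is the barrier for this ring to lose carbon dioxide, and how far have its two breaking bonds come at the transition state?

Let us begin with what the forecaster could see, and what it could not. It had the drawn structures, `COC[C@H:4]1[CH:5]=[CH:6][CH2:3][O:2][C:9]1=O` on one side and `C=C/C=C/COC` with `O=C=O` on the other, together with the list of bonds that change and the level and medium of the calculation; it saw no number from that calculation.

The drawn ring has six atoms: C4, C5, C6, C3, O2 and C9. C9 is the carbonyl carbon, C5 and C6 share the ring double bond, and C4 carries the methoxymethyl group. C4-C9 and C3-O2 break, C4-C5, C6-C3 and O2-C9 each rise to a double bond, and C5-C6 drops to a single bond.

From these structures the forecaster pictured one pericyclic event in which both breaking bonds would loosen at once. It reasoned that the barrier would be paid for by loosening two bonds at once. The forecaster thought the extruded carbon dioxide and the gain from making two fragments should place the products below the reactant. It concluded that the transition state would be central. The forecaster argued that the polar bond C3-O2 would give way readily because its cleavage would leave charge on the ester oxygen. It judged that C4-C9 would be the weaker bond once the ring opened and that it would stand somewhat longer than C3-O2 at the transition state.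

Take the breaking carbon-carbon bond. In the calculation the path runs from a C4-C9 distance of 1.54 Å at the reactant end of the path to a C4-C9 distance of 1.81 Å at the transition state. The forecast of 2.20 Å for C4-C9 is 0.39 Å longer than the calculated value.

The breaking carbon-oxygen bond is next. Here the path runs from a C3-O2 distance of 1.43 Å at the reactant end of the path to a C3-O2 distance of 2.13 Å at the transition state. The forecast of 2.05 Å for C3-O2 is 0.08 Å shorter than the calculated value and counts as a hit.

A second measure comes from the electrons. Bond orders are Wiberg bond orders in the IAO basis and charges are IAO charges, at B3LYP-D3(BJ)/def2-SVP. The two breaking bonds show a C4-C9 bond order of 0.58 at the transition state and a C3-O2 bond order of 0.31. The guess that C4-C9 would be the weaker and longer of the two does not hold at the transition state. In the diene part of the ring the same structure has a C4-C5 bond order of 1.29, a C6-C3 bond order of 1.48 and a C5-C6 bond order of 1.43. The carbon dioxide part has an O2-C9 bond order of 1.52. C4-C9 has made 39% of its change in bond order, and C3-O2 has made 67% of its change in bond order. The two breaking bonds have made 53% of their change in bond order on average. On where the saddle point sits along the path, the blind forecast that the transition state would be central holds: the transition state is central. Along the path the bonds change in one stage, and along the path C3-O2 changes before C4-C9.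

That leaves the energy of the step. Energies are given in free energy (harmonic, 1 atm) at ωB97M-V/def2-TZVP//B3LYP-D3(BJ)/def2-SVP in the gas phase, unless something else is named, and a barrier is counted from the minimum at the reactant end of the path. For the overall step the calculation has a reaction energy in free energy (harmonic, 1 atm) between the minima at the two ends of the path at ωB97M-V/def2-TZVP//B3LYP-D3(BJ)/def2-SVP in the gas phase that comes to -10.6 kcal/mol. The climb to the transition state comes out as a barrier in free energy (harmonic, 1 atm) above the minimum at the reactant end of the path at ωB97M-V/def2-TZVP//B3LYP-D3(BJ)/def2-SVP in the gas phase that comes to 39.9 kcal/mol. The blind forecast of 34.0 kcal/mol for the barrier in free energy (harmonic, 1 atm) above the minimum at the reactant end of the path at ωB97M-V/def2-TZVP//B3LYP-D3(BJ)/def2-SVP in the gas phase lies 5.9 kcal/mol under the calculated value.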